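Two bonds have to be made in `O=[C:5]=[CH2:4].CC(Cl)=[C:8]=[O:1]>>C/C(Cl)=[C:8]1\[CH2:4][C:5](=O)[O:1]1`: C4-C8 and C5-O1. Nothing has to break outright, but C4-C5 drops to a single bond and C8-O1 drops to a single bond. On the left, C4 is the methylene end of the unsubstituted ketene and C5 is its central carbon, which carries the carbonyl oxygen. In the chlorinated molecule, C8 is the central carbon, double-bonded to O1 on one side and to the carbon bearing chlorine and methyl on the other. That carbon-carbon double bond is still there on the right, now attached to the ring at C8. C8, C4, C5 and O1 close up into a four-membered ring, and C5 keeps its carbonyl oxygen. The step drawn here, read from left to right, is a [2+2] cycloaddition of two ketenes to a 4-alkylidene beta-lactone (the diketene type).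

Before I plan around any barrier, I want to know which level it belongs to. The saddle point and the minima on both sides were optimised at B3LYP-D3(BJ)/def2-SVP in the gas phase, and B3LYP/def2-SVP and B3LYP/6-31G(d) are single points on those geometries. How high is the climb from the two ketenes to the saddle point? What number does each single point give? And how far does each one stand from the level of the geometries?

Barriers are counted from the separated molecules; unless something else is named they are given in electronic energy, in the gas phase, at B3LYP-D3(BJ)/def2-SVP. For the climb, the calculation gives a 15.9 kcal/mol barrier in electronic energy above the separated molecules at B3LYP-D3(BJ)/def2-SVP in the gas phase. The single point with the dispersion term taken off has a 20.5 kcal/mol barrier in electronic energy above the separated molecules at B3LYP/def2-SVP//B3LYP-D3(BJ)/def2-SVP in the gas phase. The single point in the other basis set has an 18.1 kcal/mol barrier in electronic energy above the separated molecules at B3LYP/6-31G(d)//B3LYP-D3(BJ)/def2-SVP in the gas phase.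

What about the whole step, from the two ketenes to the lactone ring? The step comes out at a -33.9 kcal/mol reaction energy in electronic energy between the separate, relaxed molecules of the two sides at B3LYP-D3(BJ)/def2-SVP in the gas phase. The single point with the dispersion term taken off has a -30.5 kcal/mol reaction energy in electronic energy between the separate, relaxed molecules of the two sides at B3LYP/def2-SVP//B3LYP-D3(BJ)/def2-SVP in the gas phase. The single point in the other basis set has a -32.9 kcal/mol reaction energy in electronic energy between the separate, relaxed molecules of the two sides at B3LYP/6-31G(d)//B3LYP-D3(BJ)/def2-SVP in the gas phase.

That leaves the shifts in the barrier, taken in the same order. At B3LYP-D3(BJ)/def2-SVP, in electronic energy, the D3(BJ) dispersion term lowers the barrier, counted from the separated molecules, by 4.6 kcal/mol. Next, in electronic energy in the gas phase, the change from B3LYP-D3(BJ)/def2-SVP to B3LYP/6-31G(d)//B3LYP-D3(BJ)/def2-SVP raises the barrier, counted from the separated molecules, by 2.2 kcal/mol.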